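Hydroxyl, amino and ketone groups sit on or next to the reacting atoms of this step: `NC[C:5](=[O:7])[CH:8](N)[OH:1]>>NC[CH:5]([OH:7])[C:8](N)=[O:1]`. This step is classed by the bonds that change in it: a carbon-hydrogen bond forms, a hydrogen-oxygen bond forms, a carbon-hydrogen bond breaks, a hydrogen-oxygen bond breaks, a carbon-oxygen single bond becomes a double bond and a carbon-oxygen double bond becomes a single bond; the other members are steps that start from one molecule, taken from two public data sets and computed anew, that share this pattern. The sorting looks at the changing bonds and at which of them share an atom, at nothing beyond in the molecule; the members hold up to 10 non-hydrogen atoms. The reactant holds seven non-hydrogen atoms: three carbons in an open chain, two nitrogens and two oxygens, with an amino group at each end of the chain. C5, the middle carbon, is the ketone carbon: it holds O7 by a double bond and carries the aminomethyl group. Its neighbour C8, the carbon at the other end of the chain, bears an amino group, the hydroxyl oxygen O1 with its hydrogen H1, and the hydrogen H8. The two hydrogens leave neighbouring atoms and arrive on neighbouring atoms. H8 passes from C8 to C5: C8-H8 breaks and C5-H8 forms. H1 passes from O1 to O7: O1-H1 breaks and O7-H1 forms. C8-O1 rises to a double bond, and C5-O7 drops to a single bond. At the saddle point the reacting atoms C5, O7, H1, O1, C8 and H8 form a ring of six atoms. The product, an isomer of the reactant, is an amide with C8 as its carbonyl carbon and a secondary alcohol at C5. On geometries from B3LYP-D3(BJ)/def2-SVP throughout: electronic energies in the gas phase, with barriers from the minimum at the reactant end of the path. 37.5 kcal/mol at B3LYP/def2-SVP, 37.1 kcal/mol at B3LYP-D3(BJ)/def2-SVP: this step's barrier moves by -0.4 kcal/mol between the two. Over 80 steps of the class, computed alike, that change has a median of -0.5 kcal/mol; its middle eight tenths run from -1.2 kcal/mol to +0.1 kcal/mol: this step lies inside that span. The class's median move is small, -0.5 kcal/mol, so it is the allowance that counts; the barrier at B3LYP-D3(BJ)/def2-SVP of a next step computed alike is estimated by its barrier at B3LYP/def2-SVP with the class's median added, give or take 0.7 kcal/mol: in the class itself that held for eight of ten or more of the steps. On this step itself the barrier at B3LYP/def2-SVP lies 0.4 kcal/mol from the one at B3LYP-D3(BJ)/def2-SVP; the median added brings it to 37.0 kcal/mol, 0.1 kcal/mol away: within the allowance. The 80 steps counted include this step.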